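`CN(C)C(=O)[C@@H:3](C)[CH2:8][N+:5](C)(C)[O-:4]`

A methyl group, a dimethylamide group and the hydrogen H3 sit on the reacting carbon C3, and its neighbour C8 is a methylene carbon bonded to N5, a nitrogen that bears two methyl groups and the oxygen O4. The step as drawn is `CN(C)C(=O)[C@@H:3](C)[CH2:8][N+:5](C)(C)[O-:4]>>CN(C)C(=O)[C:3](C)=[CH2:8].C[N:5](C)[OH:4]`. The step drawn here, read from left to right, is a Cope elimination. The left side holds one molecule, `C[C@@H:3]([CH2:8][N+:5](C)(C)[O-:4])C(=O)N(C)C`, an amide with an amine oxide in its side chain: N5 carries a formal positive charge and O4 a formal negative charge. The right side holds two molecules. One is `[CH2:8]=[C:3](C)C(=O)N(C)C`, an unsaturated amide in which C8 is a terminal methylene end on C3. The other is `C[N:5](C)[OH:4]`, a hydroxylamine in which O4 carries the former H3. Both are neutral as drawn, and C3, a stereocentre on the left side, is one no longer on the right. Two bonds are gone on the product side, H3-C3 and C8-N5, and one is new, H3-O4. The hydrogen H3 has passed from C3 to O4, and N5 has parted from C8. C3-C8, drawn single on the left side, rises to a double bond on the right side. In this class one molecule becomes two; a single level serves throughout, B3LYP-D3(BJ)/def2-SVP in the gas phase, for geometries and harmonic frequencies too; both reaction energies are differences between the separate, relaxed molecules of the two sides, product side less reactant side. This step's reaction energy is 8.7 kcal/mol in electronic energy and 4.4 kcal/mol with zero-point energy: a correction of -4.3 kcal/mol. The correction is a change in zero-point energy, the energy that every vibration keeps even at absolute zero: two molecules made from one have fewer vibrations together than the one had. Over all 8,144 computed steps in which one molecule becomes two, whatever their class, none larger than 24 non-hydrogen atoms, the median correction is -3.8 kcal/mol, four in five from -5.0 kcal/mol to -2.4 kcal/mol; for any such step of a class not counted here: take 3.8 kcal/mol off its electronic reaction energy; margin 1.4 kcal/mol. The 66 steps counted for this class have their median correction at -4.0 kcal/mol, and four in five of the corrections lie between -4.3 kcal/mol and -3.6 kcal/mol; this step's own correction lies at the lower end of that range. On a further step of the class the estimate of the reaction energy with zero-point energy is its electronic reaction energy less 4.0 kcal/mol, give or take 0.4 kcal/mol, that range's farthest reach from its median; both margins are on the correction between the two kinds of energy, neither on the level's own error. For this step the count of molecules alone leads to 4.9 kcal/mol, the calculation to 4.4 kcal/mol: a gap of 0.5 kcal/mol, inside the count's margin of 1.4 kcal/mol. With the class's median instead, 8.7 kcal/mol less 4.0 kcal/mol makes 4.7 kcal/mol, 0.3 kcal/mol away from the computed 4.4 kcal/mol, inside the class's margin of 0.4 kcal/mol; here the class's rule comes nearer.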